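`[H]/N=[CH:9]\[O:3][C:7](/C=N/[H])=[N:1]/[H]`

Four atoms make up the ring at the saddle point of this step, C9, O3, C7 and N1, in the reaction `[H]/N=[CH:9]\[O:3][C:7](/C=N/[H])=[N:1]/[H]>>[H]/N=[CH:9]\[NH:1][C:7](/C=N/[H])=[O:3]`. A class here gathers steps in which the same bonds change; in this step a carbon-nitrogen bond forms, a carbon-oxygen bond breaks, a carbon-oxygen single bond becomes a double bond and a carbon-nitrogen double bond becomes a single bond; its fellow members are steps that start from one molecule, from two public data sets, recomputed here. Of a structure only the changing bonds, and which of them have an atom in common, decide on membership; 9 non-hydrogen atoms is the largest member's size.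

The reactant is an open chain with one oxygen and three nitrogens. O3 links two carbons, C9 and C7. C9 carries one hydrogen and a double bond to a nitrogen with a hydrogen of its own: an iminomethyl unit on oxygen. C7 carries no hydrogen: its partners are O3, N1 through a double bond, and the carbon of a second iminomethyl group. N1 is a chain end with one hydrogen. C9 and N1 share no bond in the reactant; three bonds separate them, through O3 and C7.

Here C9-N1 forms and C9-O3 breaks: the iminomethyl unit at C9 ends up on N1. C7-O3 rises to a double bond and C7-N1 drops to a single bond. New in the product: O3 is a terminal oxygen bonded to C7 alone, and N1 bridges C9 and C7 and bears one hydrogen.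

The two barriers told here count from the minimum at the reactant end of the path; in this class one molecule passes through the saddle point; all at B3LYP-D3(BJ)/def2-SVP, geometries and harmonic frequencies too, as an ideal gas at 298.15 K and 1 atm. Three terms lead from the electronic barrier to the free energy of activation: zero-point energy, thermal enthalpy, and minus the temperature times the entropy, each as a change. The electronic barrier of this step, 35.3 kcal/mol, becomes 34.1 kcal/mol in free energy: the correction amounts to -1.2 kcal/mol. Four in five of 46 counted steps of the class show a correction from -3.6 kcal/mol to -0.4 kcal/mol, median -1.9 kcal/mol; this step's correction lies inside that range. The rule to carry over: electronic barrier less 1.9 kcal/mol gives the barrier in free energy, within 1.7 kcal/mol for at least four in five counted steps. The rule's answer for this step is 33.4 kcal/mol, the calculated barrier 34.1 kcal/mol; they part by 0.7 kcal/mol: inside the margin.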